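As drawn, `COC[CH2:6][C:1][O:7]C>>COC/[CH:6]=[CH:1]\[O:7]C` has a methoxy group on C1 and a methoxymethyl group on the adjacent carbon C6. As drawn, from left to right, this step is a 1,2-shift of hydrogen in a singlet carbene.

The reactant is an open chain of seven heavy atoms: a methyl group, O7, C1, C6, a methylene carbon, a second oxygen and a second methyl group. C1 is the divalent carbon of this chain. It has two neighbours, O7 and C6, and it carries no hydrogen. C6 carries two hydrogens, of which H6 is the one that moves, and its remaining bond goes to the methylene carbon. That methylene carbon bears the second methoxy group, whose oxygen has no label. O7 links C1 to a methyl group. C1 and C6 are joined by a single bond in the reactant, and the molecule carries no formal charge.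

Two bonds to H6 are involved, and both of its carbons are neighbours in the chain. The H6-C6 bond breaks and H6-C1 forms in the same step, while C6-C1 rises to a double bond. The O7-C1 bond is drawn single on both sides of the arrow. In the product, an isomer of the reactant, C1 bears the former H6, O7 and the new double bond to C6, and C6 bears one hydrogen and the methoxymethyl group. As drawn, the methoxy group on C1 and the methoxymethyl group on C6 stand on the same side of that double bond.

Counted from the reactant at its lowest located minimum: electronic energies, gas phase, geometries from B3LYP-D3(BJ)/def2-SVP throughout. +0.1 kcal/mol: by so much this step's barrier moves from B3LYP/def2-SVP, 21.5 kcal/mol, to B3LYP-D3(BJ)/def2-SVP, 21.6 kcal/mol. Eight of ten of the 117 steps of its class computed alike show a move between 0.0 kcal/mol and +1.3 kcal/mol, with a median of +0.3 kcal/mol: this step lies inside that span. Between B3LYP/def2-SVP and B3LYP-D3(BJ)/def2-SVP the class's median move is small, +0.3 kcal/mol: on a next step of this class computed alike it is the allowance that counts: 1.0 kcal/mol around the barrier at B3LYP/def2-SVP with the median added, as in eight of ten or more of these steps. On this step itself 21.5 kcal/mol with the median added gives 21.8 kcal/mol, 0.2 kcal/mol from the 21.6 kcal/mol at B3LYP-D3(BJ)/def2-SVP: within that allowance; with nothing added the two barriers lie 0.1 kcal/mol apart; this step is one of the 117 steps counted.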